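What could the forecaster see, and what could it not? It had the two structures, the bonds that change and the question asked. It had no energy, no distance and no orbital from the calculation, and anything it said about those had to be inferred from the drawing. So the drawing comes first, and the step as drawn is `C[C:8]#[N+:4][CH2-:5].N#CC[CH:1]=[CH2:7]>>C[C:8]1=[N:4][CH2:5][C@H:1](CC#N)[CH2:7]1`.

As drawn, from left to right, this step is a 1,3-dipolar cycloaddition of a nitrile ylide to an alkene.

Partner A is `[CH2-:5][N+:4]#[C:8]C`, which bears N4, C5 and C8, and partner B is `[CH2:7]=[CH:1]CC#N`, which bears C1 and C7.

What does the drawing settle? In partner A, N4 stands between C5, which carries the formal negative charge, and C8, which carries the methyl group and a formal triple bond to N4. In partner B, C7 is the terminal carbon of the alkene, and C1 is the internal one, bearing a methylene group that in turn bears the cyano group. Two bonds form, C8-C7 and C5-C1, while C7-C1 drops to a single bond and C8-N4 drops to a double bond. The drawn product holds a five-membered ring.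

What does the drawing leave open? Three things have to be known: how high the climb is, how long the two forming bonds are at the saddle point, and how close that saddle point stands to the reactants.

The forecaster reasoned that the filled orbital of the dipole, large at C5, would reach into the empty orbital of the alkene, but it was probably mistaken to single out C5, since in a simple nitrile ylide that orbital is usually larger at the nitrile carbon, here C8. The forecaster judged that the alkene would be poorly activated with its cyano group one saturated carbon away. The forecaster concluded that so poor a partner would push the barrier up. On the geometry, the forecaster took C5 rather than C8 for the nucleophilic end, probably wrongly; on that premise the contact from C5 to C1 should lead, and it should be the shorter forming bond. The bond from C8 to C7 should lag and should be the longer one. The forecaster inferred an early transition state from two bonds still long and a dipole still close to linear.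

Each of these claims can now be tested, and the height of the climb comes first. That question needs a convention. Unless something else is named, barriers are counted from the separated molecules and given in electronic energy, in the gas phase, at ωB97M-V/def2-TZVP//B3LYP-D3(BJ)/def2-SVP.

How much energy separates the two ends of the step? The calculation gives a -79.9 kcal/mol reaction energy in electronic energy between the separate, relaxed molecules of the two sides at ωB97M-V/def2-TZVP//B3LYP-D3(BJ)/def2-SVP in the gas phase.

That figure says nothing yet about the climb on the way there, so what is the height of the saddle point? The computed path has a barrier that comes to 3.8 kcal/mol in electronic energy above the separated molecules at ωB97M-V/def2-TZVP//B3LYP-D3(BJ)/def2-SVP in the gas phase.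

The blind forecast of 11.0 kcal/mol for the barrier in electronic energy above the separated molecules at ωB97M-V/def2-TZVP//B3LYP-D3(BJ)/def2-SVP in the gas phase lies 7.2 kcal/mol over the calculated value.

Which pairing of filled and empty orbitals stands closer in energy? Both pairings have to be compared before anything can be said. The gap from the HOMO of partner A to the LUMO of partner B at B3LYP-D3(BJ)/def2-SVP, 5.1 eV, is smaller than the gap from the HOMO of partner B to the LUMO of partner A at B3LYP-D3(BJ)/def2-SVP, 7.6 eV.

A height still leaves the atoms unplaced, so the next thing to ask for is distances. Start with the bond to the terminal carbon: the optimised structure has a C8-C7 distance of 2.37 Å at the transition state.

The forecast of 2.45 Å for C8-C7 is 0.08 Å longer than the calculated value and counts as a hit.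

The other forming bond needs the same test, and there the saddle point has a C5-C1 distance of 2.59 Å.

For the bond at the internal carbon, the forecast of 2.15 Å for C5-C1 is 0.44 Å shorter than the calculated value.

What do these distances have to be measured against? The ring of the finished molecule supplies the scale, with a C8-C7 distance of 1.52 Å at the product end of the path and a C5-C1 distance of 1.56 Å.

Distances are one measure of how much bonding exists, and a sceptic wants a second. Bond orders are Wiberg bond orders in the IAO basis and charges are IAO charges, at B3LYP-D3(BJ)/def2-SVP.

Has charge moved between the partners by the time the saddle point is reached? Partner A has given up 0.14 e of charge at the transition state, and partner B has taken up 0.14 e of charge at the transition state.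

On the atom that receives the terminal carbon, the calculation shows -0.04 e on C8 at the reactant end of the path and 0.08 e on C8 at the transition state.

What, then, of the bonds themselves? The new ones stand at C8-C7 with a bond order of 0.25 and C5-C1 with a bond order of 0.22.

The bonds already present also need a look, and the same structure has C7-C1 with a bond order of 1.70 and C5-N4 with a bond order of 1.44.

How far have the new bonds come on their way to the ring? C8-C7 has covered 24% of the way to its product bond order, and C5-C1 has covered 22% of the way to its product bond order.

The two forming bonds have made 23% of their change in bond order on average, with a synchronicity of 0.95 at the transition state.

Does the path pass through any intermediate stage? Along the path the bonds change in one stage.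

One question remains, the place of the saddle point along that path. On that position, the blind forecast that the transition state would be early holds: the saddle point is early.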